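`C[C@:8]1(C(F)F)[CH2:6][C:1](=O)[O:7]1`

Reading the drawing from the reacting atoms outward, a methyl group and a difluoromethyl group sit on C8, and the methylene C6 stands next to it: `C[C@:8]1(C(F)F)[CH2:6][C:1](=O)[O:7]1>>C[C:8](C(F)F)=[O:7].O=[C:1]=[CH2:6]`. As drawn, from left to right, this step is a [2+2] cycloreversion of a beta-lactone to a ketene and a carbonyl compound. The left side is one molecule, a lactone with a four-membered ring. Its carbonyl carbon C1 is bonded to the ring oxygen O7 and to C6, and C8 links C6 and O7. C8 is drawn as a stereocentre, with four different partners. The right side is two molecules. C6-C8 breaks and O7-C1 breaks. C6-C1 rises to a double bond in the ketene, with the methylene C6 at one end and the carbonyl oxygen on C1 at the other. C8-O7 rises to a double bond in a ketone, where C8 is the carbonyl carbon between the methyl and difluoromethyl groups. One set of geometries, optimised at B3LYP-D3(BJ)/def2-SVP, serves both levels; by reaction energy is meant the difference between the separate, relaxed molecules of the two sides; electronic energies in the gas phase are used throughout. For this step the calculation gives a reaction energy of 31.7 kcal/mol at M06-2X/def2-TZVP and of 32.6 kcal/mol at ωB97M-V/def2-TZVP; that is a shift of +0.9 kcal/mol. For this class (167 counted steps), shifts run from +1.0 kcal/mol to +2.1 kcal/mol in eight cases of ten, with a median of +1.6 kcal/mol; this step, one of those counted, lies under that span. For a further step of this class, the estimate of the reaction energy at ωB97M-V/def2-TZVP is the value at M06-2X/def2-TZVP plus 1.6 kcal/mol; 0.6 kcal/mol is the margin, that span's farthest reach from its median; such a margin covers the move from one level to the other and says nothing of the error left at the second. On this step: 31.7 kcal/mol plus 1.6 kcal/mol gives 33.3 kcal/mol; the value computed at ωB97M-V/def2-TZVP is 32.6 kcal/mol; the two values lie 0.7 kcal/mol apart, outside the margin.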